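What could the forecaster work from? It could see the structures and the bonds that change, and it could see no number of the calculation.

The reaction as drawn is `c1ccc(C/[CH:9]=[CH:8]/[CH2:5][B:4]2OCCO2)cc1>>c1ccc(C[C@@H:9]([CH:8]=[CH2:5])[B:4]2OCCO2)cc1`.

As drawn, from left to right, this step is a 1,3-borotropic shift of an allylboron compound.

What do the structures show? On the left, B4 is bonded to the methylene end C5, and a double bond joins C8 to C9. C9 carries a benzyl group. The ring on boron has five atoms: boron, two oxygens and two carbons, and it is the same on both sides of the arrow. On the right, the new bond B4-C9 forms and B4-C5 breaks. C5-C8 rises to a double bond and C8-C9 drops to a single bond.

What should set the height of the barrier? The forecaster pictured a cyclic transition state with the empty p orbital on B4 reaching both ends of the allyl fragment. It reasoned that lone pairs on the two oxygens would donate into that orbital and leave boron a poor acceptor. The forecaster concluded that this orbital's availability would control the cost of the step.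

What should the transition state look like? The forecaster reasoned that an internal alkene becoming a terminal one should leave the two ends of the step close in energy. It inferred a central transition state from this. Both boron-carbon bonds were expected to be stretched and near each other in length, the breaking bond a touch longer than the forming one.

How high is the climb? Unless something else is named, an energy here is an electronic energy at ωB97M-V/def2-TZVP on geometries from B3LYP-D3(BJ)/def2-SVP in the gas phase, and a barrier is counted from the minimum at the reactant end of the path. The calculation gives a barrier in electronic energy above the minimum at the reactant end of the path at ωB97M-V/def2-TZVP//B3LYP-D3(BJ)/def2-SVP in the gas phase that comes to 38.9 kcal/mol. The blind forecast of 33.0 kcal/mol for the barrier in electronic energy above the minimum at the reactant end of the path at ωB97M-V/def2-TZVP//B3LYP-D3(BJ)/def2-SVP in the gas phase lies 5.9 kcal/mol under the calculated value. The step itself carries a 0.8 kcal/mol reaction energy in electronic energy between the minima at the two ends of the path at ωB97M-V/def2-TZVP//B3LYP-D3(BJ)/def2-SVP in the gas phase, and the path has a single stage.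

How long is the forming bond at the top of that climb? The path closes with B4-C9 at 1.58 Å at the product end of the path. The optimised structure at the saddle point has B4-C9 at 1.80 Å at the transition state. The forecast of 2.08 Å for B4-C9 is 0.28 Å longer than the calculated value.

The breaking bond is the next question. It starts out as B4-C5 at 1.57 Å at the reactant end of the path, and then comes B4-C5 at 1.91 Å at the transition state. The forecast of 2.12 Å for B4-C5 is 0.21 Å longer than the calculated value. Set side by side, B4-C9 at the transition state, 1.80 Å, is shorter than B4-C5, 1.91 Å.

One convention is needed for the last question: the charges are IAO charges and the bond orders are of Wiberg's kind, in the IAO basis, at B3LYP-D3(BJ)/def2-SVP. How far has the step come at the saddle point? The two boron-carbon bonds show B4-C9 with a bond order of 0.53 at the transition state and B4-C5 with a bond order of 0.46. The allyl frame carries C5-C8 with a bond order of 1.31 and C8-C9 with a bond order of 1.23. Measured from the two ends of the path, B4-C9 has made 55% of its change in bond order, and B4-C5 has made 52% of its change in bond order. On average the two forming and breaking bonds stand at 54% of their change in bond order, and at the transition state, B4-C9 and B4-C5 are about equally far along. The blind forecast that the transition state would be central holds: this is a central transition state.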